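Question: how high is the barrier for closing `C/[N:5]=[C:9](N)\[C:4](C)=[N:1]\N` to the four-membered ring `Cc1c(N)n(C)n1N`, how long is the new bond at the transition state, and where on the path does that transition state lie?

The forecaster thought at once of a thermal ring closure of a chain with two conjugated double bonds. The drawn structures show that chain: N5 is doubly bonded to C9, C9 is singly bonded to C4, and C4 is doubly bonded to N1. N5 carries a methyl group, C9 an amino group, C4 a methyl group and N1 an amino group. In the product N1-N5 forms, so a ring of four atoms closes. C9-N5 drops to a single bond, C9-C4 rises to a double bond, and C4-N1 drops to a single bond.

The forecaster reasoned that several things would make this closure costly. It expected a small ring to be expensive to build. It thought that a single bond between two nitrogen atoms would be weak, since the lone pairs on neighbouring nitrogen atoms should repel each other. The amino group on the ring nitrogen was expected to bring one lone pair more into the same region. The forecaster argued that the open chain would lose its delocalization on closure. The substituents, it reasoned, would do nothing to help the new bond. The product should therefore lie above the reactant, and the barrier was expected to exceed that of a plain hydrocarbon closure of this kind.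

From the expected climb the forecaster inferred that the transition state should look like the product. The ring would then be largely made at that point, and the two nitrogen ends would stand inside contact distance while the gap should still exceed the final single bond.

Now the calculation. The path runs in one stage, and the reacting atoms N5, C9, C4 and N1 make up the ring of four atoms at the saddle point, which shows a single imaginary frequency of 286i cm-1. For the geometry, the calculation gives N1-N5 measuring 2.01 Å at the transition state, against N1-N5 measuring 1.55 Å at the product end of the path.

A word on the electronic quantities: the charges are IAO charges and the bond orders are of Wiberg's kind, in the IAO basis, at B3LYP-D3(BJ)/def2-SVP. At the saddle point the calculation gives N1-N5 with a bond order of 0.53 at the transition state and C9-C4 with a bond order of 1.53. The two former double bonds appear as C9-N5 with a bond order of 1.15 and C4-N1 with a bond order of 1.12. As for progress, N1-N5 has made 58% of its change in bond order. The charges on the two ends are -0.34 e on N5 at the reactant end of the path and -0.16 e on N1. At the saddle point the calculation gives -0.30 e on N5 at the transition state and -0.11 e on N1.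

The energies need a convention: barriers are counted from the minimum at the reactant end of the path; unless something else is named they are given in electronic energy, in the gas phase, at ωB97M-V/def2-TZVP//B3LYP-D3(BJ)/def2-SVP. The calculation gives a barrier of 60.8 kcal/mol in electronic energy above the minimum at the reactant end of the path at ωB97M-V/def2-TZVP//B3LYP-D3(BJ)/def2-SVP in the gas phase. Across the methods, on this one geometry the barrier in electronic energy above the minimum at the reactant end of the path in the gas phase comes to 57.7 kcal/mol at B3LYP-D3(BJ)/def2-SVP, 62.4 kcal/mol at M06-2X/def2-TZVP and 60.8 kcal/mol at ωB97M-V/def2-TZVP. For the step from end to end the calculation gives a reaction energy of 46.6 kcal/mol in electronic energy between the minima at the two ends of the path at ωB97M-V/def2-TZVP//B3LYP-D3(BJ)/def2-SVP in the gas phase.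

The verdicts, item by item. On the barrier: the blind forecast of 52.0 kcal/mol for the barrier in electronic energy above the minimum at the reactant end of the path at ωB97M-V/def2-TZVP//B3LYP-D3(BJ)/def2-SVP in the gas phase came out 8.8 kcal/mol too low. On the length of the new bond: the blind forecast of 1.95 Å for N1-N5 at the transition state came out 0.06 Å too short, which counts as a hit. On the place of the transition state along the path: the blind forecast that the transition state would be late does not hold: the transition state is central.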